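Which groups sit on or next to the reacting atoms? The step as drawn is `O=c1o[cH:3][cH:6][cH:9][cH:2]1.CNC(=O)[CH:1]=[CH2:7]>>CNC(=O)[C@H:1]1[C@@H:2]2C(=O)O[C@@H:3]([CH:6]=[CH:9]2)[CH2:7]1`. As drawn, from left to right, this step is a Diels-Alder reaction of a 2-pyrone with an alkene.

What are the two molecules on the left? One is a lactone: a six-membered ring of one oxygen and five carbons, with a carbonyl group on the carbon beside that oxygen. The other is an alkene that carries an amide group, and the amide nitrogen bears a methyl group.

What stands at each reacting atom? C2 carries one hydrogen and is bonded to the lactone carbonyl carbon. C3 carries one hydrogen and is bonded to the ring oxygen. C1 carries one hydrogen and the amide carbonyl carbon. C7 is the methylene end of the alkene.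

Which bonds change? Two bonds form, C2-C1 and C3-C7. C6-C3 and C2-C9 each drop to a single bond, C1-C7 drops to a single bond, and C9-C6 rises to a double bond.

What stands on the right? The product is one bicyclic lactone with C2 and C3 as its bridgeheads. Three bridges of two atoms join them: C1 with C7, C9 with C6, and the carbonyl carbon with the lactone oxygen.

The comparison is of electronic energies in the gas phase; each reaction energy is taken between the separate, relaxed molecules of the two sides; one set of geometries, optimised at B3LYP-D3(BJ)/def2-SVP, serves both levels. The reaction energy of this step is -17.5 kcal/mol at B3LYP/def2-SVP, -26.5 kcal/mol at B3LYP-D3(BJ)/def2-SVP, a shift of -9.0 kcal/mol. Within the class, over 317 counted steps, the shift has a median of -10.4 kcal/mol, eight of ten from -12.2 kcal/mol to -8.8 kcal/mol; this step is among those counted and lies inside that span. On a further step of the class, the class's rule gives that step's reaction energy at B3LYP-D3(BJ)/def2-SVP as the one at B3LYP/def2-SVP less 10.4 kcal/mol; 1.8 kcal/mol is the margin (how far that span reaches from its median); what the margin covers is the shift's spread among the counted steps, not the error of either level. Applied to this step, the rule turns -17.5 kcal/mol into -27.9 kcal/mol (less 10.4 kcal/mol), against -26.5 kcal/mol at B3LYP-D3(BJ)/def2-SVP; the two values lie 1.4 kcal/mol apart, inside the margin.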